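Which bonds change in this one-molecule step, between which atoms, and what does each reacting atom carry in the product?

The reaction as drawn, `[H]/N=C([N:9]=C)/[CH:7]=[CH:2]\C>>[H]/N=C1\[N+:9](=C)[C@H:2](C)[CH-:7]1`, has a methyl group on C2 and a methylene end on N9.

The bonds that change in this step: a carbon-nitrogen bond forms and a carbon-carbon double bond becomes a single bond; the members of its class, steps that start from one molecule, drawn from a public data set and recomputed here, share this pattern.

The sorting looks at the changing bonds and at which of them share an atom, at nothing beyond in the molecule; the members hold up to 10 non-hydrogen atoms.

The reactant is an open chain, and none of its atoms bears a formal charge. At its centre stands an unlabelled carbon with three neighbours: a nitrogen that carries a hydrogen and is double-bonded to this carbon, N9 by a single bond, and C7 by a single bond. N9 has two neighbours, this central carbon and the methylene carbon, which it holds by a double bond. C7 carries one hydrogen and is double-bonded to C2. C2 carries one hydrogen and the methyl group. The reacting ends, N9 and C2, are therefore linked through a chain of two atoms, the central carbon and C7.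

C2-N9 forms between these ends, and C7-C2 drops to a single bond. The product holds a new four-membered ring of N9, C2, C7 and the central carbon. N9 now has three neighbours and a formal positive charge. C2 is a stereocentre as drawn, bearing hydrogen, the methyl group, N9 and C7. C7 bears one hydrogen and a formal negative charge.

B3LYP-D3(BJ)/def2-SVP for energies, geometries and harmonic frequencies alike, an ideal gas at 298.15 K and 1 atm; in this class one molecule passes through the saddle point, and barriers count from the minimum at the reactant end of the path.

A Gibbs free energy of activation adds to the electronic barrier the changes in zero-point energy, thermal enthalpy and, times minus the temperature, entropy.

This step has an electronic barrier of 55.3 kcal/mol; in free energy it stands at 54.8 kcal/mol: a correction of -0.5 kcal/mol.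

Counted over 77 of the class's steps, the correction has a median of -1.3 kcal/mol; the middle four fifths reach from -2.6 kcal/mol to 0.0 kcal/mol; the step told here lies inside that range.

A margin of 1.3 kcal/mol around the electronic barrier less 1.3 kcal/mol took in at least four in five of these steps: keep it for a further step.

What the median correction gives here, 54.0 kcal/mol, misses the computed 54.8 kcal/mol by 0.8 kcal/mol: inside the margin.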